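`CN(C)[C:9](=[CH2:5])[O:7][CH2:1]/[CH:3]=[CH:8]/CO`

Two bonds define this step: C5-C8 forms and O7-C1 breaks. In the reactant `CN(C)[C:9](=[CH2:5])[O:7][CH2:1]/[CH:3]=[CH:8]/CO`, the methylene carbon C5 is doubly bonded to C9, which carries the dimethylamino group and the oxygen O7. O7 is linked through the methylene C1 to the double bond between C3 and C8, and C8 bears the hydroxymethyl group. The chain C5, C9, O7, C1, C3, C8 therefore places the two carbon ends that become joined at its termini. As drawn, C5-C9 drops to a single bond, C9-O7 rises to a double bond, C3-C8 drops to a single bond, and C1-C3 rises to a double bond. The product `CN(C)[C:9]([CH2:5][C@@H:8](CO)[CH:3]=[CH2:1])=[O:7]` is an amide with a vinyl group on the new stereocentre C8. At the saddle point the reacting atoms form a ring of six atoms in a boat shape, and this geometry was optimised at B3LYP-D3(BJ)/def2-SVP in the gas phase.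

How high is the barrier, and what does each of the remaining levels do to it on these geometries? As a convention, energies are given in electronic energy at B3LYP-D3(BJ)/def2-SVP in the gas phase, unless something else is named, and a barrier is counted from the reactant at its lowest located minimum.

The shifts are taken one level at a time. With the dispersion term left out of the level's name, in electronic energy in the gas phase, the change from B3LYP-D3(BJ)/def2-SVP to B3LYP/def2-SVP//B3LYP-D3(BJ)/def2-SVP raises the barrier, counted from the reactant at its lowest located minimum, by 5.5 kcal/mol. With the triple-zeta basis set, in electronic energy in the gas phase, the change from B3LYP-D3(BJ)/def2-SVP to B3LYP-D3(BJ)/def2-TZVP//B3LYP-D3(BJ)/def2-SVP moves the barrier, counted from the reactant at its lowest located minimum, by 0.7 kcal/mol, which counts as about the same. Next in the series, in electronic energy in the gas phase, the change from B3LYP-D3(BJ)/def2-SVP to PBE0-D3(BJ)/def2-TZVP//B3LYP-D3(BJ)/def2-SVP raises the barrier, counted from the reactant at its lowest located minimum, by 3.0 kcal/mol. For the two range-separated levels, in electronic energy in the gas phase, the change from B3LYP-D3(BJ)/def2-SVP to ωB97M-V/def2-TZVP//B3LYP-D3(BJ)/def2-SVP raises the barrier, counted from the reactant at its lowest located minimum, by 7.2 kcal/mol, and in electronic energy in the gas phase, the change from B3LYP-D3(BJ)/def2-SVP to ωB97X-D/def2-TZVP//B3LYP-D3(BJ)/def2-SVP raises the barrier, counted from the reactant at its lowest located minimum, by 6.7 kcal/mol.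

What are the barriers themselves? In the calculation, on the geometries optimised at B3LYP-D3(BJ)/def2-SVP, the saddle point's and those of the minima on both sides, the barrier in electronic energy above the reactant at its lowest located minimum in the gas phase comes to 20.7 kcal/mol at B3LYP-D3(BJ)/def2-SVP, 26.3 kcal/mol at B3LYP/def2-SVP, 20.1 kcal/mol at B3LYP-D3(BJ)/def2-TZVP, 23.7 kcal/mol at PBE0-D3(BJ)/def2-TZVP, 27.9 kcal/mol at ωB97M-V/def2-TZVP and 27.5 kcal/mol at ωB97X-D/def2-TZVP.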